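`O=[C:3]1[CH:4]=[C:6](c2ccncc2)[C@@H:5]1F>>O=[C:3]=[CH:4]/[C:6](c1ccncc1)=[CH:5]\F`

`O=[C:3]1[CH:4]=[C:6](Br)[C@@H:5]1F>>O=[C:3]=[CH:4]/[C:6](Br)=[CH:5]\F`

Read from left to right, both reactions drawn here are of one class: each is an electrocyclic ring opening of a cyclobutenone to a vinylketene.

Same in both: a four-membered carbon ring, C3, C4, C6, C5, with the ketone oxygen on C3, a hydrogen on C4, and a hydrogen and a fluorine on C5. C4 and C6 share the ring double bond. One bond breaks, the same one in both reactions: C3-C5, the ring bond joining the carbonyl carbon to the fluorine-bearing carbon. No bond forms. C3-C4 rises to a double bond, C6-C5 rises to a double bond, and C4-C6 drops to a single bond.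

The one change sits on C6. The 4-pyridyl member has a 4-pyridyl group there, a six-membered ring with one nitrogen, joined to C6 through the ring carbon opposite that nitrogen. The bromo member has a bromine atom there. Note for later: C6 is not an end of the breaking bond. It is bonded to C5, which is one end, so the group sits next to the breaking bond, on an atom whose two ring bonds both change order. Each product is an open chain: C3 holds the oxygen as the ketene end, C4 links to C6, C6 keeps its group, and C5 is the alkene end with its fluorine and hydrogen.

Electronic energy and the gas phase apply to every barrier here; one set of geometries, from B3LYP-D3(BJ)/def2-SVP, serves both levels; gaps of 1.0 kcal/mol or less are left uncalled; the two barriers have the same kind of zero: the reactant at its lowest located minimum.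

At B3LYP/def2-SVP the calculation gives 34.3 kcal/mol for the 4-pyridyl member and 31.0 kcal/mol for the bromo member, a gap of 3.3 kcal/mol with the bromo member as the lower.

The 4-pyridyl member comes to a barrier of 33.8 kcal/mol at B3LYP-D3(BJ)/def2-SVP, the bromo member to one of 30.6 kcal/mol: the two lie 3.2 kcal/mol apart, and the bromo member has the lower barrier.

Going from B3LYP/def2-SVP to B3LYP-D3(BJ)/def2-SVP, the barrier of the 4-pyridyl member moves by -0.5 kcal/mol, that of the bromo member by -0.4 kcal/mol; the gap between the two, counted as the bromo member's barrier less the 4-pyridyl member's, changes from -3.3 kcal/mol to -3.2 kcal/mol, by 0.1 kcal/mol.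

Taking the counted pairs of the class together, 350 pairs of 307 reactions, the sizes of the moves have these medians: 0.6 kcal/mol for a barrier, 0.3 kcal/mol for a gap; for eight of ten gaps the move is 0.7 kcal/mol or less; 221 of the pairs have a gap that is called at B3LYP/def2-SVP: at B3LYP-D3(BJ)/def2-SVP the order is kept in 211 of these, turned round in none and too close to call in 10; this pair is among those counted.

With a further pair of the class in view, the estimate of the gap at B3LYP-D3(BJ)/def2-SVP is the gap at B3LYP/def2-SVP, to within 0.7 kcal/mol in eight cases of ten; a barrier by itself moves by 0.6 kcal/mol in the median, at least twice as far as a gap (0.3 kcal/mol); what is counted is what the change of level does to a pair's gap, not the error of either level.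

Here the gap moves by 0.1 kcal/mol, which is within the allowance of 0.7 kcal/mol; the bromo member has the lower barrier at B3LYP/def2-SVP and at B3LYP-D3(BJ)/def2-SVP alike: the order holds.

How often such an estimate holds was counted on some computed cases of the class; for further cases it may hold less often.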